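Bonds to make and break, read off the labels in `[Cl:8][C:6][Cl:5].COC(OC)[C:2]#[C:3]C>>COC(OC)[C:2]1=[C:3](C)[C@@:6]1([Cl:8])[Cl:5]`. As drawn, from left to right, this step is an addition of a singlet carbene to an alkyne (a cyclopropene forms). Two bonds form, C6-C3 and C6-C2, and both of them end on the same atom, C6. C3-C2 is the triple bond of the alkyne and drops to a double bond. Nothing breaks as drawn: every atom of the two molecules is still there in the one product, and no fragment leaves.

Now the two molecules, for my own later reference. The carbene is `[Cl:8][C:6][Cl:5]`, a neutral species in which C6 carries Cl8 and Cl5 and nothing else: no hydrogen, just two attached atoms. The alkyne is `C[C:3]#[C:2]C(OC)OC`, an internal one, with a substituent at each end and no hydrogen on C2 or C3. C3 bears a methyl group. C2 bears a carbon with one hydrogen and two methoxy groups, and the oxygens of those groups are attached to that carbon, not to the triple bond. The two ends of the alkyne carry different groups, and C6-C3 and C6-C2 are two distinct bonds. The methyl group and the methoxy groups take part in none of the changes as drawn.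

What is new in the product `COC(OC)[C:2]1=[C:3](C)[C:6]1([Cl:8])[Cl:5]` is a three-membered ring of C2, C3 and C6, with the double bond C3-C2 inside it. C6 now has four bonds, to C2, C3, Cl8 and Cl5.

Geometries from B3LYP-D3(BJ)/def2-SVP; on them electronic energies in the gas phase, barriers from the complex of the two partners. The two molecules first bind to a complex that lies 9.4 kcal/mol below them at B3LYP-D3(BJ)/def2-SVP; the saddle point lies above that complex and 7.3 kcal/mol below the separated molecules: hence the barriers here count from the complex. Keep basis-set superposition in mind: with a double-zeta basis, partners that sit close use each other's basis functions, so the complex and the saddle point both come out a few kcal/mol too low relative to the separated molecules. This step's barrier reads 2.1 kcal/mol at B3LYP-D3(BJ)/def2-SVP and 4.5 kcal/mol at ωB97M-V/def2-TZVP, a move by +2.4 kcal/mol. For that change the class's median is +3.5 kcal/mol over 111 steps computed alike; eight of ten lie between +2.4 kcal/mol and +5.5 kcal/mol; this step lies at the lower edge of that span. In eight of ten or more of these steps the class's median, added to the barrier at B3LYP-D3(BJ)/def2-SVP, gave the barrier at ωB97M-V/def2-TZVP to within 2.0 kcal/mol: on a next step of the class computed alike allow for that much. On this step itself 2.1 kcal/mol with the median added gives 5.6 kcal/mol, 1.1 kcal/mol from the 4.5 kcal/mol at ωB97M-V/def2-TZVP: within that allowance; with nothing added the two barriers lie 2.4 kcal/mol apart; this step is itself among the 111 steps counted.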